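Reading off `CC(=O)[N-:6]/[N+:2](C)=[N:9]/C.COC(=O)O[CH:5]=[CH2:3]>>COC(=O)O[C@@H:5]1[N:9](C)[N:2](C)[N:6](C(C)=O)[CH2:3]1` as drawn: N6 carries an acetyl group and the formal minus charge, N2, the middle atom of the three-nitrogen chain, carries a methyl group and the formal plus charge, and N9, at the far end, carries a methyl group and a double bond to N2. On the alkene, C5 carries one hydrogen and the oxygen of a methyl carbonate group, and C3 is a bare methylene end.

As drawn, from left to right, this step is a 1,3-dipolar cycloaddition of an azimine to an alkene.

The azimine `C/[N:9]=[N+:2](\C)[N-:6]C(C)=O` reacts at the two ends of its chain, N6 and N9, and the alkene `[CH2:3]=[CH:5]OC(=O)OC` reacts at its two carbons, C5 and C3. The pairing is this: N9, with its methyl group, goes onto C5, the carbon with the carbonate oxygen, and N6, with its acetyl group, goes onto C3, the methylene end. So N9-C5 forms and N6-C3 forms. N9-N2 drops to a single bond, and C5-C3 drops to a single bond. No bond breaks as drawn, and none of the bonds to the acetyl, methyl or carbonate groups changes. The transition state of this step has the exo shape.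

The product `COC(=O)O[C@H:5]1[CH2:3][N:6](C(C)=O)[N:2](C)[N:9]1C` is a five-membered ring of three nitrogens and two carbons, with no formal charge left on any atom. C5 now bears N9, the carbonate oxygen and one hydrogen, and it is a stereocentre as drawn. C3 is now a ring methylene bound to N6.

Counted from the separated molecules: electronic energies, gas phase, geometries from B3LYP-D3(BJ)/def2-SVP throughout. At B3LYP/def2-SVP this step's barrier is 15.6 kcal/mol, at B3LYP-D3(BJ)/def2-SVP 4.0 kcal/mol: a move by -11.6 kcal/mol. Its class, 154 steps computed alike, has a median of -10.3 kcal/mol for that change, with eight of ten from -11.6 kcal/mol to -8.5 kcal/mol: this step lies at the lower edge of that span. In eight of ten or more of these steps the class's median, added to the barrier at B3LYP/def2-SVP, gave the barrier at B3LYP-D3(BJ)/def2-SVP to within 1.8 kcal/mol: on a next step of the class computed alike allow for that much. This step's own sum, 5.3 kcal/mol, misses its barrier at B3LYP-D3(BJ)/def2-SVP by 1.3 kcal/mol: within the allowance. With the geometries unchanged, a better level, ωB97M-V/def2-TZVP, gives this step a barrier of 11.8 kcal/mol.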